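You asked how these rings get past each other, and the first answer is that every atom keeps its partners: no bond forms or breaks, and start and end are drawn alike. Look at `[c:2]1([n:1](-[c:3]2[c:9](cc(c[cH:6]2)OC)OC)[c:8](nn1)[CH3:4])-[c:5]1nc(sc1)N`, compound P, and `COc1c[c:12]([O:14]C)[c:13]([cH:18]c1)-[c:20]1[n:17](nc(C(O)=O)[c:15]1[CH3:16])-[c:19]1[cH:11]cc(cc1)Cl`, compound Q.

Energies and geometries come from a neural network potential, OrbMol v2.

In both drawings a benzene ring with methoxy groups at the same ring positions hangs from a five-membered ring by a single bond.

In each the step is the passage of two linked aromatic rings through one plane.

The difference at the moving part lies on the five-membered side: N1 is a ring nitrogen in compound P, while C20 is a ring carbon in compound Q. Keep that in view and walk around each bond in turn, reading the neighbours first and then the path.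

Start with compound P. Of the four atoms beside the axis of compound P, C8 bears a methyl group, C2 bears an aryl ring, C9 bears a methoxy group and C6 bears a hydrogen. In the flat form of compound P C8 lines up with C6, and C2 with C9. The angle between the two ring planes of compound P reads 7° at the top, against about 65° at the outset and about 65° at the finish. Where C8 of compound P passes C6, H4···H6 closes to 1.91 Å at the top. C2-C5 of compound P turns as well on the way.

Now take compound Q. Around C20-C13 of compound Q, C12 bears a methoxy group, C18 bears a hydrogen, C15 bears a methyl group and N17 bears an aryl ring. In the flat form of compound Q C15 lines up with C18, and N17 with C12. The angle between the two ring planes of compound Q reads 5° at the top, against about 55° at the outset and about 60° at the finish. At the top the dihedral angle C15-C20-C13-C12 of compound Q comes to 179°. At the top, where C15 of compound Q meets C18, H16···H18 is down to 1.99 Å. Where N17 of compound Q passes C12, C19···O14 closes to 2.54 Å at the top. At the top the angle C20-C13-C18 of compound Q comes to 118°; it is 121° at the outset and 121° at the finish. At the outset C20-C13 of compound Q is 1.47 Å, at the top 1.49 Å, at the finish 1.47 Å. A turn about N17-C19 of compound Q comes with the motion.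

The potential stands in for ωB97M-V with def2-TZVPD.

Now for the energies of the two paths.

The scale is gas-phase electronic energy, from the first minimum.

The calculation puts a 22.9 kcal/mol barrier for compound P beside a climb of 17.5 kcal/mol to the saddle point for compound Q.

Each barrier comes from one starting conformer only.

The step of compound P ends 3.1 kcal/mol above its start. The end minus the start of compound Q is 0.1 kcal/mol, too little to call one the lower.

One way over the top was computed in each molecule, and others may exist.

Now set the two saddle points side by side.

From compound Q to compound P the barrier goes up by 5.4 kcal/mol.

Read that figure with the whole drawings in view: the sulfur-containing ring with its amino group belongs to compound P, and the chlorine-bearing benzene ring and the carboxylic acid group belong to compound Q.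

These molecules differ in more than the groups next to the axis.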